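`CO/[CH:7]=[CH:3]/[CH2:4][SiH3:8]`

Note to self on this one: Si8-C7 is the bond to make and Si8-C4 is the bond to break, and the reaction as drawn is `CO/[CH:7]=[CH:3]/[CH2:4][SiH3:8]>>CO[C@H:7]([CH:3]=[CH2:4])[SiH3:8]`. The step drawn here, read from left to right, is a 1,3-silyl shift of an allylsilane.

Reading the left side of the drawing: the silyl group, with Si8 at its centre, hangs on C4, a methylene carbon. C4 is joined to C3, and C3 is double-bonded to C7. C7 carries the methoxy oxygen and one hydrogen. Reading the right side: Si8 now stands on C7, which still carries the methoxy oxygen and its hydrogen, and C4 has become a methylene end. In both drawings C3 is bonded to C4 and to C7, and Si8 is bonded to C3 in neither. So the three carbons form an unbroken chain, and the silicon moves from one end of it to the other.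

The drawn double bond moves as well: C3-C7 drops to a single bond and C4-C3 rises to a double bond. The hydrogens stay where they are, with two on C4, one on C3, one on C7 and three on Si8. On the right side C7 holds four different groups, and the drawing gives it one configuration.

Two conventions to keep straight when I come back to this. For the bonds, by bond order is meant the Wiberg bond order in the IAO basis. For the energies, what follows is electronic energy at B3LYP-D3(BJ)/def2-SVP in the gas phase wherever nothing else is named, with each barrier counted from the minimum at the reactant end of the path.

Now the path, with eyes on Si8, C7 and C4: at 1% of the stretch of the path in which the bonds change the electronic energy at B3LYP-D3(BJ)/def2-SVP in the gas phase is 27.4 kcal/mol above the minimum at the reactant end of the path, with Si8-C7 at 2.70 Å (bond order 0.04), Si8-C4 at 1.93 Å (0.84).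

Where does the transition state lie on this stretch? The transition state comes at 50% of the stretch of the path in which the bonds change, and judged by how far the bond changes have come, the transition state is central.

How high does it stand? The calculation finds a barrier in electronic energy above the minimum at the reactant end of the path at B3LYP-D3(BJ)/def2-SVP in the gas phase that comes to 57.5 kcal/mol. Right beside it goes a barrier in electronic energy above the minimum at the reactant end of the path at ωB97M-V/def2-TZVP//B3LYP-D3(BJ)/def2-SVP in the gas phase that comes to 55.5 kcal/mol.

What lengths and bond orders do Si8-C7 and Si8-C4 have at that saddle point? At 50% of the stretch of the path in which the bonds change the electronic energy at B3LYP-D3(BJ)/def2-SVP in the gas phase is 57.5 kcal/mol above the minimum at the reactant end of the path, with Si8-C7 at 2.29 Å (bond order 0.28), Si8-C4 at 2.36 Å (0.23).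

Along the path the bonds change in one stage.

Back to Si8, C7 and C4 once more: at 99% of the stretch of the path in which the bonds change the electronic energy at B3LYP-D3(BJ)/def2-SVP in the gas phase is 26.3 kcal/mol above the minimum at the reactant end of the path, with Si8-C7 at 1.97 Å (bond order 0.82), Si8-C4 at 2.84 Å (0.05).

The point at 99% of that stretch is not the path's end: its energy stands 13.4 kcal/mol above the minimum at the product end of the path. The step carries a 12.9 kcal/mol reaction energy in electronic energy between the minima at the two ends of the path at B3LYP-D3(BJ)/def2-SVP in the gas phase.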